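Which bonds have to be made and broken in `N[CH:8]=[CH2:9].O=[CH:1][CH2:7]O>>N[CH:8]([CH2:9][CH:1]=O)[CH2:7]O`? C8-C7 forms, C9-C1 forms, C7-C1 breaks, and C8-C9 drops to a single bond. A class means here the same pattern of bonds that form, break or change their order, between the same elements; its members are steps of two public data sets, computed anew.

What are the two molecules? One is the enamine `[CH2:9]=[CH:8]N`, two carbons joined by a double bond: C8 carries the amino group and one hydrogen, and C9 is a terminal methylene. The other is glycolaldehyde, `O=[CH:1][CH2:7]O`: the aldehyde carbon C1, with its doubly bonded oxygen and its hydrogen, is joined by a single bond to C7, a methylene carbon that bears a hydroxyl group. No atom in either molecule carries a formal charge, and neither molecule has a ring.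

Which atoms take part? The four carbons C1, C7, C8 and C9, two from each molecule. The nitrogen and both oxygens keep the bonds they have as drawn, and each of the four carbons keeps its hydrogens. All the bonds that change join carbon to carbon.

What is new in the product, `N[CH:8]([CH2:7]O)[CH2:9][CH:1]=O`? C8 now bears the hydroxyl-carrying methylene C7 beside its amino group and its hydrogen, and C9 is now a methylene bound to the aldehyde carbon C1. Four carbons run in an open chain, with the aldehyde group at one end and the hydroxyl group at the other.

What do the reacting atoms form at the saddle point? A ring of four atoms, C1, C7, C8 and C9, and the four bonds that change are its sides.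

Gas phase, electronic energies, barriers from the separated molecules; the geometries come from B3LYP-D3(BJ)/def2-SVP. This step's barrier reads 47.5 kcal/mol at M06-2X/def2-TZVP and 47.7 kcal/mol at ωB97M-V/def2-TZVP, a move by +0.2 kcal/mol. The class's own record, 189 steps computed alike: a median move of +0.1 kcal/mol, eight of ten from -1.0 kcal/mol to +1.5 kcal/mol: this step lies inside that span. Between M06-2X/def2-TZVP and ωB97M-V/def2-TZVP the class's median move is small, +0.1 kcal/mol: on a next step of this class computed alike it is the allowance that counts: 1.4 kcal/mol around the barrier at M06-2X/def2-TZVP with the median added, as in eight of ten or more of these steps. This step's own sum, 47.6 kcal/mol, misses its barrier at ωB97M-V/def2-TZVP by 0.1 kcal/mol: within the allowance; with nothing added the two barriers lie 0.2 kcal/mol apart; this step is one of the 189 steps counted.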